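The acetyl member of this pair is drawn as `C/[N+:3]([CH2-:8])=[CH:9]/[C:7](C)=O.CS[C:1]#[CH:5]>>CS[C:1]1=[CH:5][C@@H:9]([C:7](C)=O)[N:3](C)[CH2:8]1`. Its azomethine ylide `[CH2-:8]/[N+:3](C)=[CH:9]\[C:7](C)=O` has a methyl group on nitrogen N3, an unsubstituted methylene end at C8, and an acetyl group on the other end, C9. The alkyne `[CH:5]#[C:1]SC` carries a methylthio group on C1, and C5 is its terminal carbon. Two bonds form, C9-C5 and C8-C1, and a ring of five atoms closes. In the 4-fluorophenyl member the ylide is `[CH2-:8]/[N+:3](C)=[CH:9]\c1ccc(F)cc1`: a 4-fluorophenyl ring replaces the acetyl group on C9, and the alkyne stays as it is. The change sits directly on an atom that gains a bond.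

From these structures the forecaster reasoned that the sulfur lone pair would push density into the triple bond. Such an alkyne would pair best with a ylide having a low-lying empty orbital. The forecaster expected the acetyl carbonyl to lower that orbital and to make C8 and C9 more electrophilic. The forecaster judged the 4-fluorophenyl ring a weaker acceptor, and it expected that ylide to need more distortion to reach the transition state. The forecaster concluded that the acetyl member would have the lower barrier, and it guessed a definite size for the gap.

The level here is ωB97M-V/def2-TZVP//B3LYP-D3(BJ)/def2-SVP in the gas phase and the kind of energy electronic energy, save where another is named; a barrier is measured from the separated molecules. The blind forecast that the acetyl member would have the lower barrier does not hold: the barrier in electronic energy above the separated molecules at ωB97M-V/def2-TZVP//B3LYP-D3(BJ)/def2-SVP in the gas phase for the 4-fluorophenyl member, -1.6 kcal/mol, is lower than that for the acetyl member, 3.1 kcal/mol. On the size of the gap, the blind forecast of 2.5 kcal/mol for the gap by which the acetyl member would lie below the other, both barriers taken in electronic energy above the separated molecules at ωB97M-V/def2-TZVP//B3LYP-D3(BJ)/def2-SVP in the gas phase, came out 7.2 kcal/mol too large. Between the two members, the barrier in electronic energy above the separated molecules at ωB97M-V/def2-TZVP//B3LYP-D3(BJ)/def2-SVP in the gas phase of the 4-fluorophenyl member lies 4.7 kcal/mol below that of the acetyl member. A second pair of barriers stands beside these: the barrier in electronic energy above the separated molecules at B3LYP-D3(BJ)/def2-SVP in the gas phase for the 4-fluorophenyl member, -3.5 kcal/mol, is lower than that for the acetyl member, 0.1 kcal/mol.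

What do the two transition states look like? The bond orders are of Wiberg's kind, in the IAO basis, at B3LYP-D3(BJ)/def2-SVP. The transition state is early in both members. The varied group stands on C9. The next bond to ask about is C9-C5. The two members are about the same in the C9-C5 distance, the mean share of their change in bond order that the two forming bonds have made and the synchronicity, all at the transition state. The other forming bond is C8-C1, on the other side of N3 from C9. C9-C5 at the transition state of the acetyl member, 2.43 Å, and C8-C1, 2.40 Å, are about the same, and C8-C1 and C9-C5 are about equally far along at the transition state of the acetyl member. For the aryl partner the same two bonds come next: C8-C1 at the transition state of the 4-fluorophenyl member, 2.49 Å, is longer than C9-C5, 2.44 Å, and at the transition state of the 4-fluorophenyl member, C9-C5 and C8-C1 are about equally far along. Each step ends in the ring drawn above, and here the reaction energy in electronic energy between the separate, relaxed molecules of the two sides at ωB97M-V/def2-TZVP//B3LYP-D3(BJ)/def2-SVP in the gas phase for the 4-fluorophenyl member, -88.6 kcal/mol, is lower than that for the acetyl member, -73.9 kcal/mol. Back at the saddle points, C8-C1 at the transition state of the acetyl member, 2.40 Å, is shorter than that bond at the transition state of the 4-fluorophenyl member, 2.49 Å.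

How does the C8-C1 distance at the transition state stand beside the barrier in this pair?

In this pair the lower barrier in electronic energy above the separated molecules at ωB97M-V/def2-TZVP//B3LYP-D3(BJ)/def2-SVP in the gas phase goes with the longer C8-C1 distance at the transition state.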